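`[N-:7]=[N+:8]=[O:1].CO/[CH:4]=[CH:5]/C`

A methoxy group sits on C4 and a methyl group on C5 of the alkene in `[N-:7]=[N+:8]=[O:1].CO/[CH:4]=[CH:5]/C>>CO[C@@H:4]1[O:1][N:8]=[N:7][C@H:5]1C`. Each of these two carbons also carries one hydrogen. In nitrous oxide, the open chain runs O1, N8, N7, with the formal positive charge on N8 and the formal negative charge on N7.

As drawn, from left to right, this step is a 1,3-dipolar cycloaddition of nitrous oxide to an alkene.

Which bonds change? O1-C4 and N7-C5 form, joining the two molecules at both ends of the chain. C4-C5 drops to a single bond, and O1-N8 drops to a single bond.

What is new in the product? A five-membered ring of O1, N8, N7, C5 and C4 now stands. C4 holds O1 beside its methoxy group, C5 holds N7 beside its methyl group, and the formal charges are gone.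

Electronic energies in the gas phase, barriers from the separated molecules; both levels on geometries from B3LYP-D3(BJ)/def2-SVP.

At M06-2X/def2-TZVP this step's barrier is 29.7 kcal/mol, at ωB97M-V/def2-TZVP 26.7 kcal/mol: a move by -3.0 kcal/mol. Computed alike, 284 steps of its class show a median move of -2.9 kcal/mol; eight of ten of those steps lie between -3.3 kcal/mol and -2.6 kcal/mol: this step lies inside that span. The ωB97M-V/def2-TZVP barrier of a next step computed alike is estimated from its M06-2X/def2-TZVP barrier by adding the class's median, and 0.4 kcal/mol is the allowance: of the steps counted, eight of ten or more bear that out. By themselves this step's two barriers differ by 3.0 kcal/mol; once the median is added the distance is 0.1 kcal/mol (the sum: 26.8 kcal/mol): within the allowance. This step belongs to the 284 steps counted.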